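Can two transition states that end in one and the same ring be told apart by their barriers? The partners are the diene `[CH2:1]=[CH:8][CH:4]=[CH2:6]` and the dienophile `CC[C:2](C)=[S:9]`, and the reaction as drawn is `[CH2:1]=[CH:8][CH:4]=[CH2:6].CC[C:2](C)=[S:9]>>CC[C@:2]1(C)[CH2:1][CH:8]=[CH:4][CH2:6][S:9]1`.

Start with what the drawing alone settles. The diene is a chain of four carbons, C1, C8, C4 and C6, with a double bond at each end. The dienophile has one double bond, between C2 and S9, and C2 also bears a methyl group and an ethyl group. Two bonds form: C1-C2 at one end of the diene and C6-S9 at the other. C1-C8 and C4-C6 each drop to a single bond, C8-C4 rises to a double bond, and C2-S9 drops to a single bond. The product `CC[C@:2]1(C)[CH2:1][CH:8]=[CH:4][CH2:6][S:9]1` is a ring of six atoms, one sulfur and five carbons, with its double bond between C8 and C4 and with the methyl and ethyl groups both on C2, beside the sulfur.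

Where, then, is the fork? Both paths make these same bonds, from the same molecules, to the same drawn product. They differ by name: one goes through an endo transition state, the other through an exo one, with the ethyl group as the reference group for the two names. A sceptic wants such a name to earn its place, and several things have to be known before it does. How far has each new bond come at each transition state? How high does each barrier stand? Does anything at all separate the two structures?

The word "far" needs a measure before it can be used: the bond orders are of Wiberg's kind, in the IAO basis, at B3LYP-D3(BJ)/def2-SVP. Follow the endo path to its saddle point and ask about the two forming bonds. Has C1-C2 or C6-S9 come further there? C1-C2 and C6-S9 are about equally far along at the endo transition state. The same question goes to the exo path, with the same two bonds. C1-C2 and C6-S9 are about equally far along at the exo transition state. Where do these saddle points stand along the way from the separate molecules to the ring? The transition state is early in both paths.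

Heights come next, and a height means nothing until its convention is named: the setting, unless another is named: electronic energy, ωB97M-V/def2-TZVP//B3LYP-D3(BJ)/def2-SVP, the gas phase, with a barrier measured from the separated molecules. Both paths start from the same pair of molecules, and that lets their barriers stand side by side. How high is each saddle point? The barrier in electronic energy above the separated molecules at ωB97M-V/def2-TZVP//B3LYP-D3(BJ)/def2-SVP in the gas phase on the endo path, 14.0 kcal/mol, and that on the exo path, 14.1 kcal/mol, are about the same. A sceptic then asks for the gap itself, and here it is in the calculation: the barrier in electronic energy above the separated molecules at ωB97M-V/def2-TZVP//B3LYP-D3(BJ)/def2-SVP in the gas phase of the exo path and that of the endo path lie 0.1 kcal/mol apart, which counts as about the same. What may be said of the fork on that basis? The endo path and the exo path lie too close to name a winner.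

Does a difference hide in the structures themselves, in the forming bonds or in their progress? The two paths are about the same in the C1-C2 distance, the C6-S9 distance, the mean share of their change in bond order that the two forming bonds have made and the synchronicity, all at the transition state.

The far end of each path deserves the same scrutiny, even with one drawn ring at both. What energy does each path come to there? The reaction energy in electronic energy between the separate, relaxed molecules of the two sides at ωB97M-V/def2-TZVP//B3LYP-D3(BJ)/def2-SVP in the gas phase on the endo path, -39.8 kcal/mol, and that on the exo path, -39.8 kcal/mol, are about the same.

One test remains: the same two saddle points, taken at the level of their own geometries. The barrier in electronic energy above the separated molecules at B3LYP-D3(BJ)/def2-SVP in the gas phase on the endo path, 7.7 kcal/mol, and that on the exo path, 7.7 kcal/mol, are about the same.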